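Both reactions take a secondary alcohol to a ketone and dihydrogen. In the 3-aminobut-2-en-2-yl member the reaction reads `C/C(N)=C(\C)[CH:6](C)[OH:8]>>C/C(N)=C(\C)[C:6](C)=[O:8].[H][H]`; in the 1-(1-methylhydrazinyl)ethyl member it reads `CC(N(C)N)[CH:6](C)[OH:8]>>CC(N(C)N)[C:6](C)=[O:8].[H][H]`. C6 carries a methyl group, the hydrogen H6, the hydroxyl oxygen O8 and the group that varies. C6-H6 breaks, O8-H8 breaks, and H8-H6 forms. The reacting atoms C6, H6, H8 and O8 form a ring of four atoms at the transition state.

Where does the change sit? It sits directly on C6, an atom that gives up a bond. In `C/C(N)=C(\C)[CH:6](C)[OH:8]` the atom attached to C6 is an alkene carbon, and the other alkene carbon bears an amino group. In `C[CH:6]([OH:8])C(C)N(C)N` the atom attached to C6 is a saturated carbon that bears the methylhydrazinyl nitrogen.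

What would one expect from these drawings? The forecaster reasoned that whatever stabilises the ketone should also stabilise the transition state. It reasoned that the amino lone pair could delocalise through the alkene into the new carbonyl group. The forecaster thought that the saturated carbon of the other member would shut its nitrogen out of such conjugation. The forecaster expected the 3-aminobut-2-en-2-yl member to have the lower barrier, by a moderate amount.

For all energies, the level is ωB97M-V/def2-TZVP//B3LYP-D3(BJ)/def2-SVP in the gas phase and the energies are given in electronic energy, unless something else is named; a barrier is counted from the minimum at the reactant end of the path. On the order of the two members: the blind forecast that the 3-aminobut-2-en-2-yl member would have the lower barrier holds: the barrier in electronic energy above the minimum at the reactant end of the path at ωB97M-V/def2-TZVP//B3LYP-D3(BJ)/def2-SVP in the gas phase for the 1-(1-methylhydrazinyl)ethyl member, 86.8 kcal/mol, is higher than that for the 3-aminobut-2-en-2-yl member, 75.6 kcal/mol. As to the size of the gap, the blind forecast of 4.0 kcal/mol for the gap by which the 3-aminobut-2-en-2-yl member would lie below the other, both barriers taken in electronic energy above the minimum at the reactant end of the path at ωB97M-V/def2-TZVP//B3LYP-D3(BJ)/def2-SVP in the gas phase, came out 7.2 kcal/mol too small. From one member to the other, the barrier in electronic energy above the minimum at the reactant end of the path at ωB97M-V/def2-TZVP//B3LYP-D3(BJ)/def2-SVP in the gas phase of the 3-aminobut-2-en-2-yl member lies 11.2 kcal/mol below that of the 1-(1-methylhydrazinyl)ethyl member.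

Where does each step end? In the calculation, the reaction energy in electronic energy between the minima at the two ends of the path at ωB97M-V/def2-TZVP//B3LYP-D3(BJ)/def2-SVP in the gas phase for the 3-aminobut-2-en-2-yl member, 7.5 kcal/mol, is lower than that for the 1-(1-methylhydrazinyl)ethyl member, 17.6 kcal/mol.

How far have the bonds come at the saddle point? Here the bond orders are of Wiberg's kind, in the IAO basis, at B3LYP-D3(BJ)/def2-SVP. The varied group stands on C6. The bond to ask about next is C6-H6, and the computed bond orders say that the share of its change in bond order that C6-H6 has made at the transition state of the 3-aminobut-2-en-2-yl member, 78%, is larger than that at the transition state of the 1-(1-methylhydrazinyl)ethyl member, 62%.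

The other breaking bond is O8-H8, where the share of its change in bond order that O8-H8 has made at the transition state of the 3-aminobut-2-en-2-yl member, 45%, is smaller than that at the transition state of the 1-(1-methylhydrazinyl)ethyl member, 77%. Within the one member, at the transition state of the 3-aminobut-2-en-2-yl member, C6-H6 is further along than O8-H8. Within the other, at the transition state of the 1-(1-methylhydrazinyl)ethyl member, O8-H8 is further along than H8-H6.

What stays alike? By the calculation, the two members are about the same in the mean share of their change in bond order that the three forming and breaking bonds have made, the share of its change in bond order that H8-H6 has made and the synchronicity, all at the transition state, and the transition state is central in both members.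

Which share of bond change goes with the barrier in this pair?

In this pair the lower barrier in electronic energy above the minimum at the reactant end of the path at ωB97M-V/def2-TZVP//B3LYP-D3(BJ)/def2-SVP in the gas phase goes with the larger share of its change in bond order that C6-H6 has made at the transition state.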